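Start with what is drawn: `CC(C)/[CH:8]=[S+:1]/[O-:4].CCC[CH:2]=[CH2:9]>>CCC[C@@H:2]1[C@@H:8](C(C)C)[S:1][O:4][CH2:9]1`. On the left, C8 carries an isopropyl group and one hydrogen, and it is double-bonded to S1. S1 bears a formal plus charge and is also bonded to O4, which bears a formal minus charge. The other molecule is a terminal alkene with a propyl chain on C2, while C9 is a plain methylene end. The step drawn here, read from left to right, is a 1,3-dipolar cycloaddition of a sulfine (a thiocarbonyl oxide) to an alkene. Two bonds form, C8-C2 and O4-C9, so the isopropyl carbon ends up next to the propyl carbon. C8-S1 drops to a single bond, and C2-C9 drops to a single bond. The product is a five-membered ring with sulfur and oxygen bonded to each other.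

The forecaster reasoned that neither partner was electronically activated. It expected a barrier typical of an unactivated cycloaddition. The low-lying, polarizable orbitals of the sulfur dipole and dispersion between the alkyl groups should ease that barrier somewhat. For the overall energy, trading two pi bonds for two sigma bonds should pay well. The forecaster argued that the weak sulfur-oxygen bond and the modest carbon-sulfur bond of the product would give some of that back. The step should therefore run clearly downhill but not dramatically so.

What follows is electronic energy at ωB97M-V/def2-TZVP on geometries from B3LYP-D3(BJ)/def2-SVP in the gas phase wherever nothing else is named, with each barrier counted from the separated molecules. The calculation finds a barrier of 21.8 kcal/mol in electronic energy above the separated molecules at ωB97M-V/def2-TZVP//B3LYP-D3(BJ)/def2-SVP in the gas phase. As for the height of that saddle point, the blind forecast of 22.0 kcal/mol for the barrier in electronic energy above the separated molecules at ωB97M-V/def2-TZVP//B3LYP-D3(BJ)/def2-SVP in the gas phase was 0.2 kcal/mol too high, which counts as a hit.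

A synthetic chemist will meet other versions of this figure. Next comes a barrier of 23.3 kcal/mol in electronic energy with zero-point energy above the separated molecules at ωB97M-V/def2-TZVP//B3LYP-D3(BJ)/def2-SVP in the gas phase. Then there is a barrier of 22.7 kcal/mol in enthalpy above the separated molecules at ωB97M-V/def2-TZVP//B3LYP-D3(BJ)/def2-SVP in the gas phase. The harmonic treatment brings a barrier of 36.4 kcal/mol in free energy (harmonic, 1 atm) above the separated molecules at ωB97M-V/def2-TZVP//B3LYP-D3(BJ)/def2-SVP in the gas phase. The treatment of low modes after Grimme gives each vibration an entropy between that of a harmonic oscillator and that of a free rotor, the softer the vibration the closer to the rotor, while zero-point energy and enthalpy stay harmonic. That treatment yields a barrier of 37.1 kcal/mol in free energy (low modes after Grimme, 1 atm) above the separated molecules at ωB97M-V/def2-TZVP//B3LYP-D3(BJ)/def2-SVP in the gas phase. A change of standard state gives a barrier of 34.5 kcal/mol in free energy (harmonic, 1 M) above the separated molecules at ωB97M-V/def2-TZVP//B3LYP-D3(BJ)/def2-SVP in the gas phase. The low-mode version of that figure is a barrier of 35.2 kcal/mol in free energy (low modes after Grimme, 1 M) above the separated molecules at ωB97M-V/def2-TZVP//B3LYP-D3(BJ)/def2-SVP in the gas phase.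

All of these count from the separated molecules. The two partners can also sit together first as a complex. The same saddle point then stands at a barrier of 25.7 kcal/mol in electronic energy above the complex of the two partners at ωB97M-V/def2-TZVP//B3LYP-D3(BJ)/def2-SVP in the gas phase. With the low modes treated as above, the climb from that complex comes to a barrier of 28.0 kcal/mol in free energy (low modes after Grimme, 1 atm) above the complex of the two partners at ωB97M-V/def2-TZVP//B3LYP-D3(BJ)/def2-SVP in the gas phase.

Now for where the step leads. The path itself shows a reaction energy of -30.9 kcal/mol in electronic energy between the minima at the two ends of the path at ωB97M-V/def2-TZVP//B3LYP-D3(BJ)/def2-SVP in the gas phase. The same path also shows a reaction energy of -36.5 kcal/mol in electronic energy between the minima at the two ends of the path at B3LYP-D3(BJ)/def2-SVP in the gas phase. The separate molecules give a reaction energy of -36.1 kcal/mol in electronic energy between the separate, relaxed molecules of the two sides at ωB97M-V/def2-TZVP//B3LYP-D3(BJ)/def2-SVP in the gas phase. The blind forecast of -24.0 kcal/mol for the reaction energy in electronic energy between the separate, relaxed molecules of the two sides at ωB97M-V/def2-TZVP//B3LYP-D3(BJ)/def2-SVP in the gas phase was 12.1 kcal/mol too high.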